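Which bonds are made and broken in `COC(=O)[C:1](C#N)=[N+:7]=[N-:6].C[C:4]#[C:9]Br>>COC(=O)[C@:1]1(C#N)[N:7]=[N:6][C:9](Br)=[C:4]1C`, and how high is the barrier of this step?

Two bonds have to be made, C1-C4 and N6-C9, and in the same step C1-N7 drops to a single bond and C4-C9 drops to a double bond. As drawn, from left to right, this step is a 1,3-dipolar cycloaddition of a diazo compound to an alkyne. Take the two partners in turn, reading them off the drawing. The left-hand molecule, `COC(=O)[C:1](C#N)=[N+:7]=[N-:6]`, has a carbon, C1, that carries a methyl ester group, a cyano group and the diazo unit. In that unit N7 is the inner nitrogen, joined to C1 and drawn with the formal positive charge, and N6 is the outer nitrogen, drawn with the formal negative charge. The right-hand molecule, `C[C:4]#[C:9]Br`, is a short alkyne: C4 and C9 are joined by the triple bond, C4 bears a methyl group and C9 bears a bromine atom. The two ends of the three-atom unit, C1 and N6, are the atoms that meet the alkyne carbons: C1 pairs with C4, the carbon with the methyl group, and N6 pairs with C9, the carbon with the bromine atom. The product, `COC(=O)[C@:1]1(C#N)[N:7]=[N:6][C:9](Br)=[C:4]1C`, is neutral as drawn and holds a new five-membered ring of C1, N7, N6, C9 and C4, with one double bond between the two nitrogens and one between the two former alkyne carbons. C1 now has four singly bonded neighbours, the ester group, the cyano group, N7 and C4, and is drawn as a stereocentre of one configuration.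

Geometries from B3LYP-D3(BJ)/def2-SVP; on them electronic energies in the gas phase, barriers from the separated molecules. This step's barrier reads 25.6 kcal/mol at B3LYP/def2-SVP and 16.6 kcal/mol at B3LYP-D3(BJ)/def2-SVP, a move by -9.0 kcal/mol. Eight of ten of the 226 steps of its class computed alike show a move between -9.7 kcal/mol and -6.2 kcal/mol, with a median of -7.9 kcal/mol: this step lies inside that span. Add the class's median to a barrier at B3LYP/def2-SVP: in eight of ten or more of these steps the sum lay within 1.8 kcal/mol of the barrier at B3LYP-D3(BJ)/def2-SVP; on a next step of the class allow for as much. Held against this step: the sum, 17.7 kcal/mol, lies 1.1 kcal/mol from the barrier at B3LYP-D3(BJ)/def2-SVP, 16.6 kcal/mol: inside the allowance.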